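Groups at the reacting atoms, left side. In `CC(Cl)=[C:4]=[O:1]`, a ketene, C4 is the central carbon, double-bonded to O1, and its other neighbour carries a methyl group and a chlorine. In `CC[C:5](C)=[C:9]=O`, also a ketene, C9 is the central carbon, with an unlabelled oxygen on it, and its neighbour C5 carries an ethyl group and a methyl group. The right side is the single molecule `CC[C@@:5]1(C)/[C:4](=C(\C)Cl)[O:1][C:9]1=O`. The step drawn here, read from left to right, is a [2+2] cycloaddition of two ketenes to a 4-alkylidene beta-lactone (the diketene type).

Two bonds form here, C5-C4 and C9-O1, and each joins one ketene to the other. C5-C9 drops to a single bond. C4-O1 drops to a single bond. The new ring has four atoms: C5, C4, O1 and C9. O1 is now the ring oxygen, singly bonded to C4 and C9. C9 is the carbonyl carbon of the lactone, with the unlabelled oxygen as its double-bonded partner. C4 has an exocyclic double bond to the carbon bearing the methyl group and the chlorine, and that double bond is drawn with a defined geometry. C5 now holds four different substituents, ethyl, methyl, C4 and C9, and is drawn as a stereocentre of one configuration.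

Electronic energies in the gas phase are used throughout; a reaction energy is the difference between the separate, relaxed molecules of the two sides; one set of geometries, optimised at B3LYP-D3(BJ)/def2-SVP, serves both levels. At M06-2X/def2-TZVP this step's reaction energy is -39.0 kcal/mol; at ωB97M-V/def2-TZVP it is -41.3 kcal/mol; that is a shift of -2.3 kcal/mol. For this class (134 counted steps), the shift has its median at -1.9 kcal/mol; -2.5 kcal/mol to -1.3 kcal/mol holds eight of ten; this step, not one of those counted, lies inside that span. As to a further step of the class, the estimate of the reaction energy at ωB97M-V/def2-TZVP is the value at M06-2X/def2-TZVP less 1.9 kcal/mol; 0.6 kcal/mol is the margin, that span's farthest reach from its median; the margin is on the shift between the two levels alone, not on how accurate either level is. This step by the rule: -39.0 kcal/mol less 1.9 kcal/mol comes to -40.9 kcal/mol, where ωB97M-V/def2-TZVP gives -41.3 kcal/mol, a gap of 0.4 kcal/mol, inside the margin.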